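Start with what is drawn, the whole step in one line: `[OH+]=[C:9]([CH:7]=[CH2:1])[C:4](c1ccco1)=[CH2:8]>>O[C:9]1=[C:4](c2ccco2)[CH2:8][CH2:1][CH+:7]1`. What sits on the reacting atoms? Take the left side and go atom by atom. C9 stands in the middle of the chain, and it carries an oxygen; that oxygen bears a hydrogen and the formal positive charge. On one side of C9 you find C7, which bears one hydrogen and is doubly bonded to C1. So C7 and C1 make up a plain vinyl group, and C1 is a methylene end. On the other side of C9 you find C4, which bears no hydrogen. What does C4 carry instead? A furan ring, joined through the ring carbon next to the furan oxygen. C4 is also doubly bonded to C8, a second methylene end. The furan ring therefore stands on the atom right next to C8, while the vinyl end C1 has only hydrogens and C7 beside it. As drawn, from left to right, this step is a Nazarov cyclisation.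

Now let us follow the bonds as you would with a pencil. Which atoms are new neighbours? C1 and C8, the two methylene ends. C1-C8 forms, and it is the one new bond of the step, so a ring closes. What happens to the two double bonds at those ends? C1-C7 drops to a single bond, and C4-C8 drops to a single bond as well. C7-C9 is drawn as a single bond on both sides of the arrow. Nothing breaks outright, and the furan ring is drawn unchanged on both sides.

What do you have on the right? C9, C4, C8, C1 and C7 make a ring of five carbon atoms. The oxygen on C9 is now a neutral hydroxy group, and the furan ring still stands on C4. A double bond is drawn between those two ring carbons. C8 and C1 are the two methylene groups of the ring, side by side. The formal positive charge now stands on C7, which keeps its one hydrogen and is the ring neighbour of C9.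

At B3LYP-D3(BJ)/def2-SVP in the gas phase: electronic energies, counted from the minimum at the reactant end of the path; a bond's progress is the share made of its change in Wiberg bond order between the path's two ends. 7.4 kcal/mol up to the saddle point, -32.0 kcal/mol from end to end of the path. At the saddle point C1-C8 measures 2.35 Å (bond order 0.33). At the saddle point the forming bond has come 29% of its way; its class, 34 steps computed alike, has a median of 45%, with eight of ten from 36% to 51%: this step lies under the lower end of that span. Up to a reaction energy of -2.8 kcal/mol, their median, these steps make up the half with the lower reaction energies, with saddle points at a median of 38%; the other half at 48%: in this class the bonds have come less far at the saddle points of the steps with the lower reaction energies; this step is of the half with the lower reaction energies. Beside two other classes computed alike, from the most downhill on, each with its median reaction energy and the median of how far the bonds have come at its saddle points: 65 steps of the kind a loss of carbon dioxide from a dioxazolone to an isocyanate (the Lossen type): -46.0 kcal/mol, 45%; 162 steps of the kind a [3,3]-sigmatropic rearrangement of an allylic cyanate or thiocyanate to an isocyanate or isothiocyanate: -29.8 kcal/mol, 38%; this step's own class, 34 steps: -2.8 kcal/mol, 45%.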